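`CS(=O)(=O)/[CH:5]=[CH:8]/C.FC(F)(F)[C:10](=[O:3])[O:1][OH:2]>>CS(=O)(=O)[C@H:5]1[C@H:8](C)[O:2]1.FC(F)(F)[C:10]([OH:3])=[O:1]`

`CS(=O)(=O)/[CH:5]=[CH:8]/C.C[C:10](=[O:3])[O:1][OH:2]>>CS(=O)(=O)[C@H:5]1[C@H:8](C)[O:2]1.C[C:10]([OH:3])=[O:1]`

The pair shown is made of two reactions of a single class: from left to right as drawn, an epoxidation of an alkene by a peracid (the Prilezhaev reaction) each time.

The trifluoromethyl member and the methyl member differ in one group, the one on C10: a trifluoromethyl group in the trifluoromethyl member, a methyl group in the methyl member. The left-hand side of each member holds two molecules. One is the alkene, with C5 and C8 joined by a double bond, a methylsulfonyl group on C5 and a methyl group on C8. The other is the peracid, in which C10 carries O3 by a double bond and O1 by a single bond, and O1 carries O2, which bears H2. The right-hand side of each member also holds two molecules: a three-membered ring of C5, C8 and O2, and a carboxylic acid in which C10 carries O1 and O3, with the former H2 on O3. Three bonds are new on the right-hand side: C8-O2, C5-O2 and H2-O3. Two are gone: O2-H2 and O2-O1. The C8-C5 bond drops to a single bond, the C10-O3 bond drops to a single bond, and the O1-C10 bond rises to a double bond. On both sides the changed group sits directly on C10, an atom whose own bonds change, and so next to O1 and O3. On the left-hand side O2 lies one atom beyond O1. C5 and C8 belong to the other molecule on each side, as does O2 on the right-hand side.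

Only the level changes; the reaction energies stay electronic and in the gas phase; the four numbers rest on the structures optimised at B3LYP-D3(BJ)/def2-SVP; a reaction energy is, for both members, the difference between the separate, relaxed molecules of the two sides, left-hand side subtracted from right-hand side; two reaction energies within 1.0 kcal/mol of each other are too close to call; otherwise the more negative one is named as the lower.

The trifluoromethyl member's reaction energy at B3LYP/def2-SVP amounts to -51.5 kcal/mol, the methyl member's to -48.0 kcal/mol: a difference of 3.5 kcal/mol, and the trifluoromethyl member lies lower.

The reaction energies at B3LYP-D3(BJ)/def2-SVP are -51.6 kcal/mol (the trifluoromethyl member) and -48.1 kcal/mol (the methyl member); the trifluoromethyl member's reaction energy is the lower of the two, by 3.5 kcal/mol.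

The difference, the methyl member's reaction energy less the trifluoromethyl member's, is what a formal exchange would cost or give: the methyl member's reaction forwards together with the trifluoromethyl member's backwards.

On going from B3LYP/def2-SVP to B3LYP-D3(BJ)/def2-SVP the reaction energy of the trifluoromethyl member shifts by -0.1 kcal/mol, the one of the methyl member by -0.1 kcal/mol: the difference stays at +3.5 kcal/mol, the same to the tenth.

From 412 reactions of this class 570 pairs were formed and counted: the median sizes are 0.1 kcal/mol for the shift of a reaction energy and 0.1 kcal/mol for the change of a difference; in eight pairs out of ten the change stays at 0.2 kcal/mol or less; of 315 pairs with a lower member at B3LYP/def2-SVP, that member is still the lower at B3LYP-D3(BJ)/def2-SVP in 309, the other one in none, and the call is too close in 6; this pair is part of that count.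

Given a further pair from this class, estimate the difference at B3LYP-D3(BJ)/def2-SVP by the one at B3LYP/def2-SVP; eight times out of ten the two lie within 0.2 kcal/mol; the lower member stays the lower in 309 of 315 pairs that can be ranked; here the difference is no steadier than a single reaction energy, whose median shift is 0.1 kcal/mol against 0.1 kcal/mol; agreement between the two settings is counted; the accuracy of either level is a separate matter.

In this pair the difference is the same to the tenth at both settings, within the rule's 0.2 kcal/mol; at B3LYP/def2-SVP as at B3LYP-D3(BJ)/def2-SVP, the lower reaction energy belongs to the trifluoromethyl member.

How often such an estimate holds was counted on some computed cases of the class; for further cases it may hold less often.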